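In `Br[C:4]([CH:8]=[CH2:2])=[CH2:3].C[Si](C)(C)OC[CH:7]=[O:9]>>C[Si](C)(C)OC[C@@H:7]1[CH2:2][CH:8]=[C:4](Br)[CH2:3][O:9]1`, the bromine atom sits on C4 of the diene, directly beside the methylene end C3, while the other methylene end, C2, is attached to C8, which carries hydrogen only. On the aldehyde, the carbonyl carbon C7 stands next to O9 and bears a methylene group that leads through oxygen to a trimethylsilyl group. As drawn, from left to right, this step is a hetero-Diels-Alder reaction of a diene with a heterodienophile. C2-C7 forms and C3-O9 forms, which closes a ring of six atoms: C2, C7, O9, C3, C4 and C8. C2-C8 drops to a single bond, C4-C3 drops to a single bond, C7-O9 drops to a single bond, and C8-C4 rises to a double bond.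

The saddle point of this step, an exo structure in which the reacting atoms form a ring of six atoms, was optimised at B3LYP-D3(BJ)/def2-SVP, and so were the minima on both sides. Every other level here is a single point on those geometries. How high is the barrier, what is the reaction energy, and how far do both numbers differ from level to level? Unless the sentence names something else, read every energy as electronic energy at B3LYP-D3(BJ)/def2-SVP in the gas phase and every barrier as measured from the separated molecules. The geometry's own level gives a barrier of 19.2 kcal/mol at B3LYP-D3(BJ)/def2-SVP in the gas phase, in electronic energy, above the separated molecules. The step as a whole carries a reaction energy of -31.4 kcal/mol at B3LYP-D3(BJ)/def2-SVP in the gas phase, in electronic energy, between the separate, relaxed molecules of the two sides.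

What does a different basis set give with the dispersion term absent? The calculation returns a barrier of 26.0 kcal/mol at B3LYP/6-31G(d)//B3LYP-D3(BJ)/def2-SVP in the gas phase, in electronic energy, above the separated molecules. For the whole step, this single point yields a reaction energy of -24.2 kcal/mol at B3LYP/6-31G(d)//B3LYP-D3(BJ)/def2-SVP in the gas phase, in electronic energy, between the separate, relaxed molecules of the two sides. Set against B3LYP-D3(BJ)/def2-SVP, B3LYP/6-31G(d)//B3LYP-D3(BJ)/def2-SVP raises the barrier, counted from the separated molecules, by 6.8 kcal/mol; both barriers are in electronic energy in the gas phase. With the dispersion term present on that basis set, the saddle point comes out with a barrier of 17.6 kcal/mol at B3LYP-D3(BJ)/6-31G(d)//B3LYP-D3(BJ)/def2-SVP in the gas phase, in electronic energy, above the separated molecules. The step there carries a reaction energy of -31.7 kcal/mol at B3LYP-D3(BJ)/6-31G(d)//B3LYP-D3(BJ)/def2-SVP in the gas phase, in electronic energy, between the separate, relaxed molecules of the two sides. Set against B3LYP-D3(BJ)/def2-SVP, B3LYP-D3(BJ)/6-31G(d)//B3LYP-D3(BJ)/def2-SVP lowers the barrier, counted from the separated molecules, by 1.6 kcal/mol; both barriers are in electronic energy in the gas phase.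

Which numbers does a second functional give, on the geometry's own basis set and then on another one? The first of these two single points yields a barrier of 22.3 kcal/mol at ωB97X-D/def2-SVP//B3LYP-D3(BJ)/def2-SVP in the gas phase, in electronic energy, above the separated molecules. Its companion for the whole step is a reaction energy of -37.3 kcal/mol at ωB97X-D/def2-SVP//B3LYP-D3(BJ)/def2-SVP in the gas phase, in electronic energy, between the separate, relaxed molecules of the two sides. Set against B3LYP-D3(BJ)/def2-SVP, ωB97X-D/def2-SVP//B3LYP-D3(BJ)/def2-SVP raises the barrier, counted from the separated molecules, by 3.1 kcal/mol; both barriers are in electronic energy in the gas phase. Another basis set under that functional brings a barrier of 25.5 kcal/mol at ωB97X-D/def2-TZVP//B3LYP-D3(BJ)/def2-SVP in the gas phase, in electronic energy, above the separated molecules. Across the step, the same single point assigns a reaction energy of -30.4 kcal/mol at ωB97X-D/def2-TZVP//B3LYP-D3(BJ)/def2-SVP in the gas phase, in electronic energy, between the separate, relaxed molecules of the two sides. Set against B3LYP-D3(BJ)/def2-SVP, ωB97X-D/def2-TZVP//B3LYP-D3(BJ)/def2-SVP raises the barrier, counted from the separated molecules, by 6.3 kcal/mol; both barriers are in electronic energy in the gas phase.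

A third functional remains, on that same basis set. It yields a barrier of 25.1 kcal/mol at M06-2X/def2-TZVP//B3LYP-D3(BJ)/def2-SVP in the gas phase, in electronic energy, above the separated molecules. The step here carries a reaction energy of -31.2 kcal/mol at M06-2X/def2-TZVP//B3LYP-D3(BJ)/def2-SVP in the gas phase, in electronic energy, between the separate, relaxed molecules of the two sides. Set against B3LYP-D3(BJ)/def2-SVP, M06-2X/def2-TZVP//B3LYP-D3(BJ)/def2-SVP raises the barrier, counted from the separated molecules, by 5.9 kcal/mol; both barriers are in electronic energy in the gas phase.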